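What the forecaster could see was the reaction as drawn: `COC/[C:5](=[N:4]\C)[N:8]=[N+:3]=[N-:1]>>COC[c:5]1[n:4](C)[n:1][n:3][n:8]1`. It could also see which bonds change, the level and the medium; what it could not see was any number from the calculation.

The step drawn here, read from left to right, is an azide-tetrazole ring closure.

What do the structures say? C5 carries the methoxymethyl group, a double bond to N4 and a single bond to N8. N4 carries a methyl group. The azide chain runs from N8 through N3 to N1, with N1 at its end; N3 bears the formal positive charge and N1 the formal negative charge. The product `COC[c:5]1[n:8][n:3][n:1][n:4]1C` holds a five-membered ring with four nitrogens and one carbon. The new bond is N4-N1.

How should that ring close? The forecaster reasoned that the lone pair on N4 would attack N1 in one concerted pericyclic move. It pictured the azide bending while the double bond moved into the ring.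

How high should the barrier be? The forecaster judged the methoxymethyl group and the methyl group to be mild substituents. It reasoned that neither would change the donor ability of N4 by much. It also reasoned that an intramolecular closure would be entropically cheap. The forecaster expected the new ring to stabilise the product. From these points the forecaster inferred a figure for the barrier.

What should the top of the path look like? The forecaster pictured the forming bond as still long there, with the azide only partly bent. It guessed a value for N4-N1 on that picture. The forecaster argued that an exergonic closure with moderate reorganisation would put the transition state at a central position.

Now the energies. Unless something else is named, an energy here is a free energy (harmonic, 1 M) at ωB97M-V/def2-TZVP on geometries from B3LYP-D3(BJ)/def2-SVP in the gas phase, and a barrier is counted from the reactant at its lowest located minimum. For the overall step the calculation has a -21.3 kcal/mol reaction energy in free energy (harmonic, 1 M) between the separate, relaxed molecules of the two sides at ωB97M-V/def2-TZVP//B3LYP-D3(BJ)/def2-SVP in the gas phase. The climb can then be read at five levels. The barrier in free energy (harmonic, 1 M) above the reactant at its lowest located minimum in the gas phase, always with the saddle point and the minima on both sides as optimised at B3LYP-D3(BJ)/def2-SVP, comes to 12.8 kcal/mol at B3LYP-D3(BJ)/def2-SVP, 11.7 kcal/mol at B3LYP/6-31G(d), 15.5 kcal/mol at M06-2X/6-311+G(d,p), 14.0 kcal/mol at ωB97X-D/def2-SVP and 13.6 kcal/mol at ωB97M-V/def2-TZVP. The blind forecast of 18.0 kcal/mol for the barrier in free energy (harmonic, 1 M) above the reactant at its lowest located minimum at ωB97M-V/def2-TZVP//B3LYP-D3(BJ)/def2-SVP in the gas phase lies 4.4 kcal/mol over the calculated value.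

The next question concerns the structure at the top of that climb. The optimised structure has a single imaginary frequency of 274i cm-1, and along the path the bonds change in one stage. The new ring bond comes out with an N4-N1 distance of 1.35 Å at the product end of the path and an N4-N1 distance of 2.20 Å at the transition state. The forecast of 2.10 Å for N4-N1 is 0.10 Å shorter than the calculated value and counts as a hit.

How is the electron density shared out at that point? One convention comes in here: bond orders are Wiberg bond orders in the IAO basis and charges are IAO charges, at B3LYP-D3(BJ)/def2-SVP. The two atoms of the new bond open the account. The calculation assigns a charge of -0.31 e on N4 at the reactant end of the path and a charge of -0.24 e on N4 at the transition state. Beside these stand a charge of -0.13 e on N1 at the reactant end of the path and a charge of -0.08 e on N1 at the transition state.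

That leaves the bonds themselves. Around the chain the computed values are a bond order of 1.11 for C5-N8, a bond order of 1.77 for N4-C5 and a bond order of 2.21 for N3-N1. For the new bond the value is a bond order of 0.32 for N4-N1, and N4-N1 has made 23% of its change in bond order. The blind forecast that the transition state would be central does not hold: the saddle point is early.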